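`C=N[CH:9]=[CH2:8].[OH:7][CH2:4][CH3:1]`

Both reactions use the same alcohol, `CCO`, and an alkene whose internal carbon, C9, carries a nitrogen substituent. In `C=CN=C` that substituent is the methylideneamino group; in `C=CNO` it is the hydroxyamino group. Written out for one member, the step is `C=N[CH:9]=[CH2:8].[OH:7][CH2:4][CH3:1]>>[O:7]=[CH2:4].C=N[CH:9]([CH3:8])[CH3:1]`. The reacting atoms form a ring of six atoms at the transition state. Two bonds form, H7-C8 and C1-C9, and two bonds break, O7-H7 and C4-C1. In the products the carbon-oxygen bond C4-O7 rises to a double bond and C9-C8 drops to a single bond. The varied group therefore sits directly on an atom that receives a new bond, the methyl carbon C1 arriving at C9, and next to C8, which receives H7. What does exchanging one nitrogen group for the other do to the barrier, and which distances at the saddle point respond?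

On conventions, what follows is electronic energy at B3LYP-D3/TZVP in the gas phase wherever nothing else is named, with each barrier counted from the separate reactants, each as the data set optimised it on its own. The energies are the RGD1 data set's own, at B3LYP-D3/TZVP; the set assigned each saddle point to its reaction with a trained classifier and reports no path followed from any of them at a DFT level; bond orders and charges are ours, at B3LYP-D3(BJ)/def2-SVP on the data set's geometries. For the pair, going from the hydroxyamino member to the methylideneamino member raises the barrier in electronic energy at B3LYP-D3/TZVP in the gas phase (above the separate reactants, each as the data set optimised it on its own) by 9.0 kcal/mol, from 68.9 kcal/mol to 77.9 kcal/mol. For the balance between the two sides, the reaction energy in electronic energy at B3LYP-D3/TZVP in the gas phase (between the molecules of the two sides, each as the data set optimised it on its own) for the hydroxyamino member, -5.7 kcal/mol, and that for the methylideneamino member, -4.9 kcal/mol, are about the same.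

The bond to ask about next is the one at the substituted carbon, C1-C9. In the optimised saddle points, C1-C9 at the transition state of the hydroxyamino member, 2.52 Å, is longer than that bond at the transition state of the methylideneamino member, 2.46 Å. The methyl group that arrives at C9 departs from C4, and here C4-C1 at the transition state of the methylideneamino member, 2.03 Å, is shorter than that bond at the transition state of the hydroxyamino member, 2.11 Å. For the hydrogen given up by oxygen, O7-H7 at the transition state of the hydroxyamino member, 1.83 Å, is longer than that bond at the transition state of the methylideneamino member, 1.78 Å.

How far has each bond changed in these structures? For this, bond orders are Wiberg bond orders in the IAO basis, at B3LYP-D3(BJ)/def2-SVP on the data set's geometries. Across the pair, the two members are about the same in the H7-C8 distance, the share of its change in bond order that H7-C8 has made, the share of its change in bond order that C1-C9 has made, the share of its change in bond order that O7-H7 has made and the share of its change in bond order that C4-C1 has made, all at the transition state. As to position, the transition state is late in both members. Within the hydroxyamino member, at the transition state of the hydroxyamino member, H7-C8 is further along than C1-C9, and at the transition state of the hydroxyamino member, C1-C9 is less advanced than C4-C1. Within the methylideneamino member, at the transition state of the methylideneamino member, C1-C9 is less advanced than H7-C8, and O7-H7 is further along than C4-C1 at the transition state of the methylideneamino member.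

Which C1-C9 distance at the transition state goes with which barrier in this pair? In this pair the lower barrier in electronic energy at B3LYP-D3/TZVP in the gas phase goes with the longer C1-C9 distance at the transition state.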